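At the reactant end of the path every bond is still as drawn in the closed molecule `C[C@@H]1CC(C[Si](C)(C)C)=N1`. The step as a whole, with labels on the reacting atoms, is `C[Si](C)(C)C[C:5]1=[N:6][C@H:9](C)[CH2:7]1>>C[Si](C)(C)C[C:5](=[CH2:7])/[N:6]=[CH:9]/C`. The step drawn here, read from left to right, is a four-electron ring opening of a 1-azetine.

The reactant holds a ring of four atoms: C5, N6, C9 and C7, joined in that order, with C7 bonded back to C5. C5 and N6 share the one double bond of the ring, and the other three ring bonds are single. Each ring atom carries something different. C5 has no hydrogen and bears, outside the ring, a trimethylsilylmethyl group: a methylene carbon joined to a silicon atom that holds three methyl groups. The silicon atom thus stands two bonds away from C5. N6 carries neither hydrogen nor substituent, and its only neighbours are C5 and C9. C9 is the one stereocentre of the molecule and bears a methyl group and a hydrogen. C7 is a ring methylene with two hydrogens, bonded to C5 and C9.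

Read from left to right, the ring opens at a single place. C7-C9 breaks; this single bond shares no atom with the double bond of the ring. No new bond forms between atoms that were apart in the reactant. The other three changes are changes of order: C7-C5 rises to a double bond, N6-C9 rises to a double bond, and C5-N6 drops to a single bond. The product is the open chain `[CH2:7]=[C:5](C[Si](C)(C)C)/[N:6]=[CH:9]/C`. Along that chain, C7 is now a terminal methylene doubly bonded to C5, C5 is singly bonded to N6, and N6 is doubly bonded to C9. C9 keeps its methyl group and its hydrogen and has ceased to be a stereocentre. C7 keeps both of its hydrogens. C5 still bears the trimethylsilylmethyl group, which stays intact from one end of the step to the other. The two new double bonds stand on either side of the single bond between C5 and N6, with C7 and C9 as the two ends of the reacting chain.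

At B3LYP-D3(BJ)/def2-SVP in the gas phase: electronic energies, counted from the minimum at the reactant end of the path; a bond's progress is the share made of its change in Wiberg bond order between the path's two ends. The barrier comes to 32.4 kcal/mol, the reaction energy to -5.4 kcal/mol. The saddle point in numbers: C7-C9 2.11 Å (bond order 0.58). The breaking bond has come 44% of its way at the saddle point; the 284 steps of its class computed alike show a median of 46%, eight of ten between 44% and 50%: this step lies at the lower edge of that span, within a point of its end. Halved at the median of their reaction energies, -6.2 kcal/mol, these steps show a median of 45% at the saddle points of the more downhill half and of 47% in the other half: in this class the bonds have come less far at the saddle points of the more downhill steps; this step is of the less downhill half. Three classes, computed alike and ordered by their median reaction energies, each with that median and, behind it, the median of how far the bonds have come at its saddle points: a 1,3-dipolar cycloaddition of a nitrile imine to an alkyne, 149 steps: -107.9 kcal/mol, 15%; a transfer of two hydrogens from formic acid to a carbonyl group, drawn as one step, 66 steps: -17.7 kcal/mol, 42%; this step's class, 284 steps: -6.2 kcal/mol, 46%. On a next step of this step's class allow for 4 points to either side of the class's median: eight of ten or more of its steps lie within that; less far the more downhill that next step is.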